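Which bonds have to be made and which have to change in `[CH2:3]=[CH:4][CH:7]=[CH2:1].COC(=O)[CH:2]=[CH2:9]>>COC(=O)[C@H:2]1[CH2:1][CH:7]=[CH:4][CH2:3][CH2:9]1`?

C3-C9 and C1-C2 are the two bonds to make, and no pair of atoms loses its bond altogether. As drawn, from left to right, this step is a Diels-Alder reaction. On the left stand two molecules. The first is butadiene, a chain of four carbons, C3, C4, C7 and C1, with double bonds at C3-C4 and C7-C1 and a single bond at C4-C7 between them. The second is methyl acrylate, whose double bond joins C9 to C2. C9 is a methylene end, and C2 carries one hydrogen and the methyl ester group. C3 and C1, the two ends of the diene, are methylene carbons too. On the right stands one molecule, a cyclohexene bearing that ester. C3-C9 links one end of the diene to the methylene end of the acrylate, and C1-C2 closes a six-membered ring through the carbon with the ester. C3-C4, C7-C1 and C9-C2 each drop to a single bond, and C4-C7 rises to a double bond, the one double bond of the ring. C2 now holds the ester, its hydrogen and two ring neighbours, C1 and C9, and the product is drawn with one defined configuration at that carbon.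

Each reaction energy is taken between the separate, relaxed molecules of the two sides; the geometries come from B3LYP-D3(BJ)/def2-SVP and stay the same at both levels; all energies are electronic energies in the gas phase. This step's reaction energy reads -39.1 kcal/mol at B3LYP/def2-SVP and -46.0 kcal/mol at B3LYP-D3(BJ)/def2-SVP; that is a shift of -6.9 kcal/mol. In this class, with 4,069 steps counted, the shift has a median of -9.3 kcal/mol, eight of ten from -11.3 kcal/mol to -7.7 kcal/mol; this step, one of those counted, lies over that span. For a further step in this class, the estimate of the reaction energy at B3LYP-D3(BJ)/def2-SVP is the value at B3LYP/def2-SVP less 9.3 kcal/mol; 2.0 kcal/mol is the margin (how far that span reaches from its median); such a margin covers the move from one level to the other and says nothing of the error left at the second. Applied to this step, the rule turns -39.1 kcal/mol into -48.4 kcal/mol (less 9.3 kcal/mol); at B3LYP-D3(BJ)/def2-SVP the calculation gives -46.0 kcal/mol; the difference, 2.4 kcal/mol, is outside the margin.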